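In `C=C[C:6](=O)[CH2:4][CH:5](N)[CH:9](C)C` the carbonyl carbon C6 carries a vinyl group on one side and the methylene carbon C4 on the other. C4 is bonded to C5, which bears the amino group. C5 is also bonded to C9, the central carbon of an isopropyl group with two methyl branches. The chain from C6 through C4 and C5 to C9 therefore holds all four reacting atoms in a row.

The products are `N[CH:5]=[CH2:4]` and `C=C[C:6](=O)[CH:9](C)C`. Reading the two sides against each other shows what must happen. The bond C4-C6 breaks, which frees the acyl carbon from the methylene group. The bond C5-C9 breaks, which frees the isopropyl carbon from the amine-bearing carbon. The bond C9-C6 forms, so the isopropyl group ends up directly on the carbonyl carbon. The bond C5-C4 rises to a double bond, and this two-carbon unit leaves with the amino group still on C5. At the saddle point the reacting atoms C6, C4, C5 and C9 form a ring of four atoms.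

The saddle point and the minima on both sides of it were optimised at B3LYP-D3(BJ)/def2-SVP; every other level enters as a single-point energy on those structures. How high is the barrier for this exchange of two carbon-carbon bonds, and by how much does the number differ between the levels? A convention is needed for the energies: barriers are counted from the minimum at the reactant end of the path; unless something else is named they are given in electronic energy, in the gas phase, at B3LYP-D3(BJ)/def2-SVP.

The shifts are taken one level at a time. For the dispersion correction within the geometry's own level, at B3LYP-D3(BJ)/def2-SVP, in electronic energy, the D3(BJ) dispersion term lowers the barrier, counted from the minimum at the reactant end of the path, by 1.4 kcal/mol. For the next level in the series, in electronic energy in the gas phase, the change from B3LYP-D3(BJ)/def2-SVP to M06-2X/def2-TZVP//B3LYP-D3(BJ)/def2-SVP raises the barrier, counted from the minimum at the reactant end of the path, by 5.3 kcal/mol. For the remaining level, in electronic energy in the gas phase, the change from B3LYP-D3(BJ)/def2-SVP to ωB97M-V/def2-TZVP//B3LYP-D3(BJ)/def2-SVP raises the barrier, counted from the minimum at the reactant end of the path, by 6.1 kcal/mol.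

The barriers themselves are set side by side in that order: keeping the structures of the saddle point and of the minima on both sides as B3LYP-D3(BJ)/def2-SVP gave them, the barrier in electronic energy above the minimum at the reactant end of the path in the gas phase is 75.1 kcal/mol at B3LYP-D3(BJ)/def2-SVP, 76.5 kcal/mol at B3LYP/def2-SVP, 80.4 kcal/mol at M06-2X/def2-TZVP and 81.2 kcal/mol at ωB97M-V/def2-TZVP.

What does the step cost between its two end points? The geometry's own level yields a 15.3 kcal/mol reaction energy in electronic energy between the minima at the two ends of the path at B3LYP-D3(BJ)/def2-SVP in the gas phase. With the dispersion term left out the calculation finds a 13.6 kcal/mol reaction energy in electronic energy between the minima at the two ends of the path at B3LYP/def2-SVP//B3LYP-D3(BJ)/def2-SVP in the gas phase. The third level in the series has a 15.9 kcal/mol reaction energy in electronic energy between the minima at the two ends of the path at M06-2X/def2-TZVP//B3LYP-D3(BJ)/def2-SVP in the gas phase. The series closes with a 16.6 kcal/mol reaction energy in electronic energy between the minima at the two ends of the path at ωB97M-V/def2-TZVP//B3LYP-D3(BJ)/def2-SVP in the gas phase.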